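`C/[N+:2]([CH2-:6])=[CH:8]/C.C[C:1](C)=[CH:4][N+](=O)[O-]`

Five atoms make up the ring in which the bonds change: C6, N2 and C8 of one partner and C1 and C4 of the other. The reaction as drawn is `C/[N+:2]([CH2-:6])=[CH:8]/C.C[C:1](C)=[CH:4][N+](=O)[O-]>>C[N:2]1[CH2:6][C:1](C)(C)[C@@H:4]([N+](=O)[O-])[C@@H:8]1C`. The step drawn here, read from left to right, is a 1,3-dipolar cycloaddition of an azomethine ylide to an alkene.

The azomethine ylide, `C/[N+:2]([CH2-:6])=[CH:8]/C`, carries a methyl group on N2, and N2 links the methylene end C6 to C8, which bears another methyl group and one hydrogen. N2 holds the positive formal charge and C6 the negative one. The alkene, `C[C:1](C)=[CH:4][N+](=O)[O-]`, has two methyl groups on C1; C1 is double-bonded to C4, and C4 bears one hydrogen and the nitro group. Two bonds form, C6-C1 and C8-C4, and each joins an end of the azomethine ylide to a carbon atom of the alkene. C8 pairs with the nitro-bearing C4, and C6 pairs with the dimethyl-substituted C1. C8-N2 drops to a single bond, and C4-C1 drops to a single bond. The drawn product, `C[N:2]1[CH2:6][C:1](C)(C)[C@@H:4]([N+](=O)[O-])[C@@H:8]1C`, is a five-membered ring with one nitrogen atom and four carbon atoms. In it C1 keeps both methyl groups, C4 keeps the nitro group, C8 keeps its methyl group, and C6 is the methylene group of the ring. The transition state has the endo shape, with the nitro group as the reference group.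

Two conventions apply from here on. What follows is electronic energy at B3LYP-D3(BJ)/def2-SVP in the gas phase, with each barrier counted from the complex of the two partners, wherever nothing else is named. The charges are IAO charges and the bond orders are of Wiberg's kind, in the IAO basis.

Where on the path does the transition state lie? The transition state comes at 20% of the stretch of the path in which the bonds change. How high does it stand? The calculation finds a barrier that comes to 1.3 kcal/mol above the complex of the two partners, in electronic energy at B3LYP-D3(BJ)/def2-SVP in the gas phase. Beside it stands a barrier that comes to 2.7 kcal/mol above the complex of the two partners, in electronic energy at ωB97M-V/def2-TZVP//B3LYP-D3(BJ)/def2-SVP in the gas phase. How far have the two forming bonds come at the transition state? At the transition state the two forming bonds stand, on average, at 16% of their change in bond order; under 40% counts as early and over 60% as late, so it is early; the per cent of the stretch measures something else, the place on the way. Do C6-C1 and C8-C4 change together or one after the other? Along the path C6-C1 changes before C8-C4. C6-C1 reaches half of its change at 38% of the stretch of the path in which the bonds change, and C8-C4 reaches half of its change at 69% of that stretch. The path has a single stage.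

The pair to watch is C6-C1 with C8-C4: once 50% of the stretch of the path in which the bonds change lies behind, the electronic energy at B3LYP-D3(BJ)/def2-SVP in the gas phase has come to 5.6 kcal/mol below the complex of the two partners; C8-C4 measures 2.47 Å (bond order 0.32), C6-C1 measures 1.90 Å (0.70). The same atoms, C6, C1, C8 and C4, come up again: once 99% of that stretch lies behind, the energy has come to -40.0 kcal/mol; C8-C4 measures 1.69 Å (bond order 0.87), C6-C1 measures 1.58 Å (0.94). The point at 99% of that stretch is not the path's end: its energy stands 11.1 kcal/mol above the minimum at the product end of the path. The step has a -51.1 kcal/mol reaction energy between the minima at the two ends of the path, in electronic energy at B3LYP-D3(BJ)/def2-SVP in the gas phase. For steps of this kind the more reliable ωB97M-V/def2-TZVP puts the reaction energy about 9 kcal/mol lower than B3LYP-D3(BJ)/def2-SVP does, which would make it about -60 kcal/mol for this step.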